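The starting material is a six-membered ring, drawn here with its labels: `CC(C)[C:6]1=[C:8](C)[CH2:5][S@:7](=O)[O:4][CH2:3]1`. C6 bears the isopropyl group and C8 bears the methyl group, and these two carbons share the one carbon-carbon double bond of the ring. Next to them stand two methylene carbons, C3 on C6 and C5 on C8. C3 carries the ester oxygen O4, and C5 carries the sulfur S7. S7 closes the ring between O4 and C5, and it bears a second oxygen, doubly bonded, outside the ring.

The reaction as drawn is `CC(C)[C:6]1=[C:8](C)[CH2:5][S@:7](=O)[O:4][CH2:3]1>>CC(C)[C:6]([C:8](C)=[CH2:5])=[CH2:3].O=[S:7]=[O:4]`. Two ring bonds break, C5-S7 and C3-O4, and the ring falls apart into `[CH2:5]=[C:8](C)[C:6](=[CH2:3])C(C)C` and `O=[S:7]=[O:4]`. In the same step C6-C3 and C5-C8 each rise to a double bond, C8-C6 drops to a single bond, and O4-S7 rises to a double bond. At the transition state the reacting atoms C3, O4, S7, C5, C8 and C6 form a ring of six atoms.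

The fork lies in which way the oxygen doubly bonded to S7 points at the transition state. The second starting structure, `CC(C)[C:6]1=[C:8](C)[CH2:5][S@@:7](=O)[O:4][CH2:3]1`, is the mirror image of the first, and the same bonds change on the path drawn from it. The two paths go by the names exo, drawn from the first structure, and endo, drawn from the second, but either enantiomer can take either path.

The forecaster reasoned that the gap would be decided by the oxygen doubly bonded to S7. It pictured that oxygen tucked over the growing diene in the endo geometry. That contact should bring a stabilisation that the exo geometry would lack. The forecaster judged that the isopropyl and methyl groups would separate the two geometries only weakly, since they should project sideways. The forecaster expected that the endo transition state would lie below the exo one, and it guessed a size for that gap.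

What follows is electronic energy at ωB97M-V/def2-TZVP on geometries from B3LYP-D3(BJ)/def2-SVP in the gas phase, with each barrier counted from the reactant at its lowest located minimum, wherever nothing else is named. The blind forecast that the endo path would have the lower barrier holds: the barrier in electronic energy above the reactant at its lowest located minimum at ωB97M-V/def2-TZVP//B3LYP-D3(BJ)/def2-SVP in the gas phase on the exo path, 26.0 kcal/mol, is higher than that on the endo path, 22.6 kcal/mol. On the size of the gap, the blind forecast of 1.5 kcal/mol for the gap by which the endo path would lie below the other, both barriers taken in electronic energy above the reactant at its lowest located minimum at ωB97M-V/def2-TZVP//B3LYP-D3(BJ)/def2-SVP in the gas phase, came out 1.9 kcal/mol too small, which counts as a hit. Between the two transition states, the barrier in electronic energy above the reactant at its lowest located minimum at ωB97M-V/def2-TZVP//B3LYP-D3(BJ)/def2-SVP in the gas phase of the exo path lies 3.4 kcal/mol above that of the endo path, and the endo path is favoured over the exo path, of the paths computed.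

For the structures of the two transition states, charges are IAO charges and bond orders are Wiberg bond orders in the IAO basis, at B3LYP-D3(BJ)/def2-SVP. The two paths are about the same in the mean share of their change in bond order that the two breaking bonds have made, the charge on C5, the charge on C3 and the synchronicity, all at the transition state. The transition state is central in both paths. Now the charges on O4 and S7. The endo transition state has -0.70 e on O4 at the endo transition state and 1.26 e on S7. The exo transition state has -0.68 e on O4 at the exo transition state and 1.24 e on S7.

Both paths end in the same two molecules. The reaction energy in electronic energy between the separate, relaxed molecules of the two sides at ωB97M-V/def2-TZVP//B3LYP-D3(BJ)/def2-SVP in the gas phase on the exo path, 11.9 kcal/mol, is higher than that on the endo path, 10.3 kcal/mol. Enantiomers have the same energy, so this gap can only come from the conformers computed. A last comparison concerns the barriers themselves: the barrier in electronic energy above the reactant at its lowest located minimum at B3LYP-D3(BJ)/def2-SVP in the gas phase on the exo path, 20.6 kcal/mol, is higher than that on the endo path, 17.3 kcal/mol.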